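Student: What happens in this step, and how much does its barrier depend on the kind of calculation behind it?

Tutor: Start with the drawing, `C/[C:7](=[C:5](\N)[C:8](=O)O)[N:6](C)N>>C[N:6](N)[C:8](=O)O.C[C:7]#[C:5]N`, and with what sits on the reacting atoms. C7 and C5 are the two carbons of a double bond. C7 carries a methyl group and N6; C5 carries an amino group and C8, the carbon of a carboxylic acid group. N6 has three single bonds: one to C7, one to a methyl group and one to another nitrogen, which makes it part of a hydrazine unit. The drawing puts the methyl group on C7 cis to the amino group on C5, and that places N6 cis to C8 across the double bond. Sorted by what happens to the bonds, this step stands with steps that start from one molecule, from a public data set, recomputed alike, in which likewise a carbon-nitrogen bond forms, a carbon-carbon bond breaks, a carbon-nitrogen bond breaks and a carbon-carbon double bond becomes a triple bond. Of a structure only the changing bonds, and which of them have an atom in common, decide on membership; 10 non-hydrogen atoms is the largest member's size. Now the step in terms of these atoms. The carboxylic acid group parts from C5, taking C8 and its two oxygens with it, and C8 attaches to N6: C8-C5 breaks and N6-C8 forms. N6 also parts from C7, as N6-C7 breaks, which cuts the hydrazine unit off the carbon chain. At the saddle point the reacting atoms N6, C7, C5 and C8 form a ring of four atoms. One product is new in that its hydrazine nitrogen N6 now bears the carboxylic acid group. The other is new in its triple bond C5-C7, with C5 bearing the amino group and C7 the methyl group. Barriers from the minimum at the reactant end of the path, in electronic energy, in the gas phase, on geometries optimised at B3LYP-D3(BJ)/def2-SVP. Between B3LYP-D3(BJ)/def2-SVP and ωB97M-V/def2-TZVP this step's barrier moves by +2.3 kcal/mol: from 68.1 kcal/mol to 70.4 kcal/mol. In its class, 56 steps computed alike, the same change comes to +0.5 kcal/mol in the median and to between -3.4 kcal/mol and +5.5 kcal/mol in eight of ten: this step lies inside that span. The class's median move is small, +0.5 kcal/mol, so it is the allowance that counts; for a next step of this class computed alike, add the class's median to its barrier at B3LYP-D3(BJ)/def2-SVP and allow 5.0 kcal/mol either way for the barrier at ωB97M-V/def2-TZVP: eight of ten or more of the counted steps lay inside. If nothing is added, this step's barrier at B3LYP-D3(BJ)/def2-SVP is 2.3 kcal/mol off the one at ωB97M-V/def2-TZVP; adding the median gives 68.6 kcal/mol and leaves 1.8 kcal/mol: within the allowance. This step belongs to the 56 steps counted.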